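The forecaster could see the drawing of the reaction, the bonds marked to change, the level and the medium; it could see no number of the calculation. The drawing runs `CC[C:9](=[C:4]=[O:2])[C:5](C)=[O:6].C[C:7]#[CH:8]>>CC[c:9]1[c:4](=[O:2])[c:7](C)[cH:8][o:6][c:5]1C`. As drawn, from left to right, this step is a [4+2] cycloaddition of an alpha-oxoketene with an alkyne to a 4H-pyran-4-one. Partner A is `CC[C:9](=[C:4]=[O:2])[C:5](C)=[O:6]`, which bears O2, C4, C5, O6 and C9, and partner B is `[CH:8]#[C:7]C`, which bears C7 and C8.

What does the drawing itself settle? C4 is the central carbon of the ketene, doubly bonded to O2 and to C9. C5 stands on C9 and carries O6 and a methyl group, while C9 carries an ethyl group. C7 carries a methyl group and C8 a hydrogen. Two bonds form, O6-C8 and C4-C7. The product holds a six-membered ring.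

How far should each new bond have come at the transition state? The forecaster reasoned that the central ketene carbon C4 would be the electrophilic site. It reasoned, probably mistakenly, that the methyl group would make C7 the more nucleophilic alkyne carbon; a methyl group normally gives that role to the far carbon, here C8. On the forecaster's premise, C7 should reach for C4 and carry the charge transfer, so C4-C7 was expected to be well advanced. O6-C8 was expected to lag clearly behind because the forecaster judged oxygen bonding to an alkyne carbon to be the weaker interaction. The oxygen lone pair should engage only late.

How high should the pass be, and where on the path should it stand? The forecaster expected the unactivated alkyne to pay for its bending in distortion, and it concluded that the barrier would stay within thermal reach. The forecaster pictured one bond advanced and the other only begun at the transition state, and it assumed that the gain from the finished ring would not yet be felt. It concluded that the transition state would be central.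

Now the calculation, and the energy comes first. The level is ωB97M-V/def2-TZVP//B3LYP-D3(BJ)/def2-SVP in the gas phase and the energies are given in electronic energy, unless something else is named; a barrier is counted from the complex of the two partners. Between the ends of the step there is a reaction energy of -55.5 kcal/mol in electronic energy between the minima at the two ends of the path at ωB97M-V/def2-TZVP//B3LYP-D3(BJ)/def2-SVP in the gas phase. A first figure for the climb is a barrier in electronic energy above the separated molecules at B3LYP-D3(BJ)/def2-SVP in the gas phase that comes to 19.9 kcal/mol. The figure that counts here is a barrier in electronic energy above the complex of the two partners at ωB97M-V/def2-TZVP//B3LYP-D3(BJ)/def2-SVP in the gas phase that comes to 29.1 kcal/mol. The blind forecast of 24.0 kcal/mol for the barrier in electronic energy above the complex of the two partners at ωB97M-V/def2-TZVP//B3LYP-D3(BJ)/def2-SVP in the gas phase lies 5.1 kcal/mol under the calculated value.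

What does reaching the saddle point cost the two molecules? The bill appears as an electronic distortion energy of partner A of 20.8 kcal/mol at B3LYP-D3(BJ)/def2-SVP in the gas phase and an electronic distortion energy of partner B of 10.7 kcal/mol at B3LYP-D3(BJ)/def2-SVP in the gas phase. The other side of the account is an electronic interaction energy of -11.7 kcal/mol between the two distorted partners at the transition state at B3LYP-D3(BJ)/def2-SVP in the gas phase.

How long are the new bonds at that point? The optimised structure has C4-C7 measuring 2.09 Å at the transition state. The forecast of 2.05 Å for C4-C7 is 0.04 Å shorter than the calculated value and counts as a hit. The carbon-oxygen contact stands at O6-C8 measuring 2.18 Å. The forecast of 2.50 Å for O6-C8 is 0.32 Å longer than the calculated value. For scale, the finished ring has C4-C7 measuring 1.47 Å at the product end of the path and O6-C8 measuring 1.35 Å.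

What has happened to the electrons by then? The charges are IAO charges and the bond orders are of Wiberg's kind, in the IAO basis, at B3LYP-D3(BJ)/def2-SVP. The ketene carbon carries a charge of 0.49 e on C4 at the reactant end of the path and a charge of 0.42 e on C4 at the transition state. The terminal alkyne carbon carries a charge of -0.24 e on C8 at the reactant end of the path and a charge of -0.07 e on C8 at the transition state.

Where, then, does the transition state stand on the path? The two new bonds appear as C4-C7 with a bond order of 0.33 and O6-C8 with a bond order of 0.20. Around them stand O6-C5 with a bond order of 1.59, C9-C4 with a bond order of 1.40 and C4-O2 with a bond order of 1.93. The same structure has C5-C9 with a bond order of 1.22 and C8-C7 with a bond order of 2.45. In terms of progress, C4-C7 has made 32% of its change in bond order, and O6-C8 has made 18% of its change in bond order. On average the two forming bonds stand at 25% of their change in bond order. The blind forecast that the transition state would be central does not hold: this is an early transition state.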